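I start with what the forecaster could see: the structures, the bonds that change, the level, the medium and the question. It could see no number of the calculation. The step as drawn is `CC[C:5]1=[C:3](C#N)[C@H:7]2O[C@@H:9]1[CH:2]=[CH:6]2>>CC[c:5]1[c:3](C#N)[cH:7]o[cH:9]1.[CH:6]#[CH:2]`.

As drawn, from left to right, this step is a retro-Diels-Alder loss of an alkyne from a 7-oxanorbornadiene to a furan.

I read the reactant atom by atom. C7 and C9 are the bridgeheads, and one oxygen links them. C3 and C5 share a double bond. C3 carries the cyano group and C5 carries the ethyl group. The cyano side lies next to C7, and the ethyl side lies next to C9. C2 and C6 share the other double bond. Two bonds break, C7-C6 and C9-C2. The five ring atoms of the furan `CC[c:5]1[cH:9]o[cH:7][c:3]1C#N` are C3, C5, C7, C9 and the oxygen. In that ring C7-C3 and C5-C9 gain double-bond character, and C3-C5 drops to a single bond. The C2-C6 double bond becomes the triple bond of the alkyne `C#C`.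

Each breaking bond joins a bridgehead to an unsubstituted alkene carbon. The forecaster reasoned that both bonds should stretch nearly alike. It thought the cyano group on C3 should polarize the forming ring slightly. It expected C7-C6 to stretch slightly beyond C9-C2. The forecaster judged the loss of an unactivated alkyne to be thermally accessible but not easy. It thought the cyano group should neither help nor hinder much, and it assumed the ethyl group to be a spectator. The forecaster guessed one value for the barrier. It guessed one length for each breaking bond, and it judged the transition state central.

Now I need an energy. Barriers are counted from the reactant at its lowest located minimum; unless something else is named they are given in electronic energy, in the gas phase, at ωB97M-V/def2-TZVP//B3LYP-D3(BJ)/def2-SVP.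

How high is the climb? The calculation gives a barrier in electronic energy above the reactant at its lowest located minimum at ωB97M-V/def2-TZVP//B3LYP-D3(BJ)/def2-SVP in the gas phase that comes to 43.2 kcal/mol. The blind forecast of 26.0 kcal/mol for the barrier in electronic energy above the reactant at its lowest located minimum at ωB97M-V/def2-TZVP//B3LYP-D3(BJ)/def2-SVP in the gas phase was 17.2 kcal/mol too low. For the overall step I note an 18.2 kcal/mol reaction energy in electronic energy between the separate, relaxed molecules of the two sides at ωB97M-V/def2-TZVP//B3LYP-D3(BJ)/def2-SVP in the gas phase. The path has a single stage.

Next I take the breaking bonds one at a time. The path opens with C7-C6 at 1.55 Å at the reactant end of the path and reaches C7-C6 at 2.09 Å at the transition state. The forecast of 2.17 Å for C7-C6 was 0.08 Å too long, which counts as a hit.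

I turn to the partner bond. Its path opens with C9-C2 at 1.55 Å at the reactant end of the path and reaches C9-C2 at 2.23 Å at the transition state. The forecast of 2.13 Å for C9-C2 was 0.10 Å too short, which counts as a hit. C9-C2 at the transition state, 2.23 Å, is longer than C7-C6, 2.09 Å. The blind forecast that C7-C6 would stretch slightly beyond C9-C2 does not hold.

Lengths are settled, so I move to the electrons. By bond order is meant the Wiberg bond order in the IAO basis, by charge the IAO charge, at B3LYP-D3(BJ)/def2-SVP.

I go through the charges atom by atom, with the reactant end coming before the transition state. C7 carries 0.09 e on C7 at the reactant end of the path, then 0.07 e on C7 at the transition state. C9 carries 0.07 e on C9 at the reactant end of the path, then 0.04 e on C9 at the transition state. C2 carries -0.16 e on C2 at the reactant end of the path, then -0.21 e on C2 at the transition state. C6 carries -0.15 e on C6 at the reactant end of the path, then -0.21 e on C6 at the transition state.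

What do the bonds look like at the saddle point? The two breaking bonds show a C7-C6 bond order of 0.42 and a C9-C2 bond order of 0.36. The forming furan ring has a C7-C3 bond order of 1.23, a C5-C9 bond order of 1.32 and a C3-C5 bond order of 1.41. The departing alkyne has a C2-C6 bond order of 2.49.

How far have the breaking bonds come? C7-C6 stands at 57% of its change in bond order, and C9-C2 stands at 63% of its change in bond order. The two breaking bonds have made 60% of their change in bond order on average. The pair shows a synchronicity of 0.95 at the transition state. The blind forecast that the transition state would be central does not hold: the transition state is late.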